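Let us begin with what sits on the reacting atoms in the drawing on the board: `COC(=O)[C:5]#[N+:2][N-:1]C.C[C:8]#[C:3]c1ccco1>>COC(=O)[c:5]1[n:2][n:1](C)[c:3](-c2ccco2)[c:8]1C`. C5 carries the ester group and is triple-bonded to N2. N2 bears the formal positive charge, while N1 bears the formal negative charge and a methyl group. In the other molecule, a triple bond joins C8, which carries a methyl group, to C3, which carries the furan ring. Partner A is `C[N-:1][N+:2]#[C:5]C(=O)OC`, which bears N1, N2 and C5, and partner B is `C[C:8]#[C:3]c1ccco1`, which bears C3 and C8. As drawn, from left to right, this step is a 1,3-dipolar cycloaddition of a nitrile imine to an alkyne. Two bonds form, C5-C8 and N1-C3, and the product `COC(=O)c1nn(C)c(-c2ccco2)c1C` carries a ring of five atoms.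

What should we look for before any calculation? The forecaster reasoned that the ester group would pull electron density from C5 and make it the electrophilic end of the dipole. It reasoned that N1 would be the nucleophilic end. The forecaster argued that the furan ring would push the largest occupied-orbital coefficient onto C8, and that C8 would be the more nucleophilic alkyne carbon. The forecaster judged that joining C5 to C8 and N1 to C3 would be the electronically matched pairing. From that pairing the forecaster expected C5-C8 to be further along than N1-C3, with a clearly shorter C5-C8 distance at the transition state. On the barrier, the forecaster reasoned that the ester group should help. It reasoned that the internal alkyne with its furan ring would work against the reaction, and that bringing two molecules together should cost substantial entropy.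

Now let us go to the saddle point, where the optimised structure has lengths of 2.28 Å for C5-C8 and 2.53 Å for N1-C3 at the transition state. The forecast of 2.15 Å for C5-C8 came out 0.13 Å too short, which counts as a hit. The forecast of 2.45 Å for N1-C3 came out 0.08 Å too short, which counts as a hit.

We need a yardstick for the bonds: charges are IAO charges and bond orders are Wiberg bond orders in the IAO basis, at B3LYP-D3(BJ)/def2-SVP. How far has each new bond come? C5-C8 has made 19% of its change in bond order at the transition state, and N1-C3 has made 11% of its change in bond order. The two forming bonds have made 15% of their change in bond order on average, and the saddle point is early. Following the path itself, along the path C5-C8 changes before N1-C3. The blind forecast that C5-C8 would be further along than N1-C3 at the transition state has the numbers leaning in its favour: they put C5-C8 ahead, though not by enough on every measure for a firm call. The bonds already drawn show N2-N1 with a bond order of 1.56 at the transition state, C5-N2 with a bond order of 1.95 and C8-C3 with a bond order of 2.48. Along the path the bonds change in one stage.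

Next we turn to the frontier orbitals of the two partners: the gap from the HOMO of partner B to the LUMO of partner A at B3LYP-D3(BJ)/def2-SVP, 4.6 eV, is smaller than the gap from the HOMO of partner A to the LUMO of partner B at B3LYP-D3(BJ)/def2-SVP, 6.0 eV.

Energies come next, and a word on how we count them: energies are given in free energy (harmonic, 1 M) at ωB97M-V/def2-TZVP//B3LYP-D3(BJ)/def2-SVP in the gas phase and a barrier is counted from the separated molecules, unless something else is named. What does it cost to bend each partner into shape? The electronic distortion energy of partner A at B3LYP-D3(BJ)/def2-SVP in the gas phase, 11.9 kcal/mol, is larger than that of partner B, 6.5 kcal/mol. Against that bill stands an electronic interaction energy of -13.7 kcal/mol between the two distorted partners at the transition state at B3LYP-D3(BJ)/def2-SVP in the gas phase.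

How high is the climb? The calculation gives a 21.6 kcal/mol barrier at ωB97M-V/def2-TZVP//B3LYP-D3(BJ)/def2-SVP in the gas phase, in free energy (harmonic, 1 M), above the separated molecules. The blind forecast of 22.0 kcal/mol for the barrier in free energy (harmonic, 1 M) above the separated molecules at ωB97M-V/def2-TZVP//B3LYP-D3(BJ)/def2-SVP in the gas phase came out 0.4 kcal/mol too high, which counts as a hit.

Where does the step end? We arrive at the pyrazole product with a reaction energy of -93.8 kcal/mol at ωB97M-V/def2-TZVP//B3LYP-D3(BJ)/def2-SVP in the gas phase, in free energy (harmonic, 1 M), between the separate, relaxed molecules of the two sides.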